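`N#CC[N:5]=[N+:9]=[N-:6].CC(=O)[C:7](C)=[CH2:2]`

Five atoms make up the ring in which the bonds change: N5, N9 and N6 of the azide `N#CC[N:5]=[N+:9]=[N-:6]`, and C7 and C2 of the enone `[CH2:2]=[C:7](C)C(C)=O`. In the drawn structures N5 carries the cyanomethyl group, N9 bears the formal positive charge and N6 the negative one. C7 holds a methyl and an acetyl group, and C2 is the methylene end of the alkene. N5-C7 forms and N6-C2 forms, and C7-C2 and N5-N9 each drop to a single bond, so the product `CC(=O)[C@@]1(C)CN=NN1CC#N` contains a five-membered ring. In the transition state the acetyl carbonyl group is s-trans to the reacting C7-C2 double bond. How high does this one saddle point lie, and how does the answer depend on the kind of energy and on the point from which the climb is counted? A convention comes before any value: the level is ωB97M-V/def2-TZVP//B3LYP-D3(BJ)/def2-SVP in the gas phase and the energies are given in electronic energy, unless something else is named; a barrier is counted from the separated molecules. In that convention the calculation finds a 15.9 kcal/mol barrier in electronic energy above the separated molecules at ωB97M-V/def2-TZVP//B3LYP-D3(BJ)/def2-SVP in the gas phase. The kind of energy is varied next, with the starting point kept fixed. With the vibrational ground level included, the same saddle point shows a 17.0 kcal/mol barrier in electronic energy with zero-point energy above the separated molecules at ωB97M-V/def2-TZVP//B3LYP-D3(BJ)/def2-SVP in the gas phase. The enthalpy of activation is the difference in enthalpy between the transition state and the chosen starting point, that is, the electronic energy with zero-point and thermal contributions included on both sides. For this step the computed value is a 16.4 kcal/mol barrier in enthalpy above the separated molecules at ωB97M-V/def2-TZVP//B3LYP-D3(BJ)/def2-SVP in the gas phase. The free energy comes after the enthalpy, and here the result is a 30.4 kcal/mol barrier in free energy (harmonic, 1 atm) above the separated molecules at ωB97M-V/def2-TZVP//B3LYP-D3(BJ)/def2-SVP in the gas phase. How are the soft vibrations to be handled? With the alternative treatment the saddle point stands at a 30.8 kcal/mol barrier in free energy (low modes after Grimme, 1 atm) above the separated molecules at ωB97M-V/def2-TZVP//B3LYP-D3(BJ)/def2-SVP in the gas phase. Which standard state is meant? With the other choice of reference concentration the optimised structures yield a 28.9 kcal/mol barrier in free energy (low modes after Grimme, 1 M) above the separated molecules at ωB97M-V/def2-TZVP//B3LYP-D3(BJ)/def2-SVP in the gas phase. The second matter is the starting point of the count. From which other point can the climb be counted? With the other zero the climb amounts to a 22.2 kcal/mol barrier in electronic energy above the complex of the two partners at ωB97M-V/def2-TZVP//B3LYP-D3(BJ)/def2-SVP in the gas phase. The same change of zero applies to the free energy, where the calculation gives a 24.1 kcal/mol barrier in free energy (low modes after Grimme, 1 atm) above the complex of the two partners at ωB97M-V/def2-TZVP//B3LYP-D3(BJ)/def2-SVP in the gas phase. How far apart do the two zeros lie at the level of the geometries? There, counted from the complex of the two partners the barrier in electronic energy at B3LYP-D3(BJ)/def2-SVP in the gas phase is 9.0 kcal/mol higher than counted from the separated molecules. One caution: in a basis of this size each partner borrows the other's basis functions once the two are close, which lowers the complex and the transition state by a few kcal/mol against the separated molecules (basis-set superposition).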